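Student: Which bonds change in this step, and how far can I carry its numbers over to a further step?

Tutor: Start with the groups on the reacting atoms, as the two molecules on the left are drawn. In `C[N+:7](=[CH2:5])[N-:8]C(=O)C(F)(F)F`, N7 carries a methyl group and the formal positive charge, and it is double-bonded to C5, a methylene end. N8, bonded to N7, carries the formal negative charge and an acyl group: a carbonyl carbon that bears a trifluoromethyl group. In `N#CC[C:1]#[CH:6]`, C1 and C6 share the triple bond at the end of the chain. C6 carries one hydrogen, and C1 carries a methylene group that bears the cyano group. On the right stands `C[N:7]1[CH2:5][CH:6]=[C:1](CC#N)[N:8]1C(=O)C(F)(F)F`, a single molecule with a five-membered ring and no formal charges.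

As drawn, from left to right, this step is a 1,3-dipolar cycloaddition of an azomethine imine to an alkyne.

Now take the changes between the labelled atoms. The new bond C5-C6 joins the methylene end of the first molecule to the hydrogen-bearing alkyne carbon. The new bond N8-C1 joins the acylated nitrogen to the alkyne carbon that carries the cyano-bearing side chain. C5-N7 drops to a single bond. C6-C1, a triple bond on the left, is a double bond of the ring on the right. No bond breaks as drawn.

All energies are electronic energies in the gas phase; one set of geometries, optimised at B3LYP-D3(BJ)/def2-SVP, serves both levels; by reaction energy is meant the difference between the separate, relaxed molecules of the two sides. This step's reaction energy reads -55.2 kcal/mol at B3LYP/def2-SVP and -63.9 kcal/mol at B3LYP-D3(BJ)/def2-SVP, a shift of -8.7 kcal/mol. In this class, with 137 steps counted, the median shift is -7.9 kcal/mol and eight of ten fall between -9.4 kcal/mol and -6.8 kcal/mol; this step, one of those counted, lies inside that span. On a further step of the class, take 7.9 kcal/mol off the value at B3LYP/def2-SVP, and the result estimates that step's reaction energy at B3LYP-D3(BJ)/def2-SVP; 1.5 kcal/mol is the margin (how far that span reaches from its median); such a margin covers the move from one level to the other and says nothing of the error left at the second. This step by the rule: -55.2 kcal/mol less 7.9 kcal/mol comes to -63.1 kcal/mol; the value computed at B3LYP-D3(BJ)/def2-SVP is -63.9 kcal/mol; the two values lie 0.8 kcal/mol apart, inside the margin.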